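`[H]/N=[C:5]([C:3](C)=[CH:6][CH3:1])\[CH:8]=N\[H]`

At the saddle point of this step the reacting atoms form a ring of six, C1, C6, C3, C5, C8 and H1, in the reaction `[H]/N=[C:5]([C:3](C)=[CH:6][CH3:1])\[CH:8]=N\[H]>>C[C:3]([CH:6]=[CH2:1])=[C:5]=N.N=[CH2:8]`. The bonds that change in this step: a carbon-hydrogen bond forms, a carbon-carbon bond breaks, a carbon-hydrogen bond breaks, two carbon-carbon single bonds become double bonds and a carbon-carbon double bond becomes a single bond; the members of its class, steps that start from one molecule, drawn from two public data sets and recomputed here, share this pattern. Membership goes by the changing bonds and by which of them share an atom, not by what else the molecule bears; the largest member has 9 non-hydrogen atoms. The reactant `[H]/N=[C:5](\[CH:8]=N\[H])[C:3](C)=[CH:6][CH3:1]` is an open chain in which two imine groups stand on the neighbouring carbons C5 and C8, each with one hydrogen on its nitrogen. C5 bears no hydrogen: its three neighbours are C8, C3 and the nitrogen of its imine group. C8 bears one hydrogen beside its imine nitrogen and C5. C3 carries a methyl group and is doubly bonded to C6, which bears one hydrogen and the methyl carbon C1. C1 holds three hydrogens, and one of them is H1. H1 stands on C1 in the reactant and on C8 in the products: C1-H1 breaks and C8-H1 forms. C5-C8 breaks in the same step, which parts the molecule into two. Along the chain from C1 to C5, C1-C6 rises to a double bond, C3-C6 drops to a single bond and C5-C3 rises to a double bond. One product, `[CH2:1]=[CH:6][C:3](C)=[C:5]=N`, is a ketenimine: C5 now has double bonds to both C3 and its nitrogen, and C1 is a methylene end doubly bonded to C6. The other, `[CH2:8]=N`, is methanimine, whose carbon C8 bears the former H1 as its second hydrogen. The two barriers are taken from the minimum at the reactant end of the path; one level serves throughout, B3LYP-D3(BJ)/def2-SVP, for geometries and harmonic frequencies too; free energies are for an ideal gas at 1 atm, 298.15 K; in this class one molecule passes through the saddle point. A Gibbs free energy of activation adds to the electronic barrier the changes in zero-point energy, thermal enthalpy and, times minus the temperature, entropy. In electronic energy the barrier is 63.5 kcal/mol, in free energy 60.1 kcal/mol: this step's correction comes to -3.4 kcal/mol. Among 30 steps of this class the correction runs from -5.5 kcal/mol to -2.7 kcal/mol in four cases of five, with -4.2 kcal/mol as its median; the step told here lies inside that range. Taking 4.2 kcal/mol off the electronic barrier of each of these steps gave the one in free energy to within 1.5 kcal/mol in at least four cases in five: the margin to keep. 63.5 kcal/mol less 4.2 kcal/mol leaves 59.3 kcal/mol; computed: 60.1 kcal/mol; the gap, 0.8 kcal/mol, lies inside the margin. This step's electronic barrier is better taken from ωB97M-V/def2-TZVP, which on the same geometries gives 71.3 kcal/mol.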